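In `CC[S@@:8](=O)[O:3][CH2:9][CH:7]=[CH2:6]>>CC[S@:8](=O)([CH2:6][CH:7]=[CH2:9])=[O:3]`, C6-S8 forms and C9-O3 breaks; what happens at the atoms in between?

The step drawn here, read from left to right, is a [2,3] rearrangement of an allyl sulfinate to an allyl sulfone.

Its sulfur, S8, is drawn with a defined configuration and carries an ethyl group, a doubly bonded oxygen and the singly bonded oxygen O3. O3 is joined to the methylene carbon C9 of the allyl group, and C9 is joined to C7, which carries one hydrogen and a double bond to the methylene end C6. Along the allyl chain, C6-C7 drops to a single bond and C7-C9 rises to a double bond, and C9 becomes the methylene end of the product. O3-S8 rises to a double bond. In the product, S8 carries the ethyl group, two doubly bonded oxygens and the allyl group through C6.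

The barriers told here are electronic energies, all at B3LYP-D3(BJ)/def2-SVP; the geometries are those optimised in the gas phase, and a solvent model enters by single-point energies on them; the zero of every barrier is the reactant at its lowest located minimum. This step's barrier is 34.8 kcal/mol in the gas phase and 33.1 kcal/mol in a conductor-like polarizable continuum model of toluene; the shift with the change of medium is -1.7 kcal/mol. With 96 steps of this class counted, a median shift of -1.7 kcal/mol is found, and a span of -2.4 kcal/mol to -1.4 kcal/mol for eight of ten; this step is one of the counted; it lies within that span. Turning to a further step of this class, the barrier in the gas phase less 1.7 kcal/mol serves as the estimate of the one in the conductor-like model of toluene, in most cases within 0.7 kcal/mol (so far does the span reach from its median); what the margin covers is the shift's spread among the counted steps, not a model's error. For the step at hand, 34.8 kcal/mol less 1.7 kcal/mol gives 33.1 kcal/mol, the very value computed in the conductor-like model of toluene, to the tenth; without the 1.7 kcal/mol of the rule the gap is 1.7 kcal/mol.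

How often such an estimate holds was counted on some computed cases of the class; for further cases it may hold less often.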